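`c1coc([CH2:3][OH:8])n1.C[CH:2]=[O:6]>>c1coc([CH:3]=[O:8])n1.C[CH2:2][OH:6]`

`c1coc([CH2:3][OH:8])n1.CC(C)[CH:2]=[O:6]>>c1coc([CH:3]=[O:8])n1.CC(C)[CH2:2][OH:6]`

The two reactions drawn here belong to one class: read from left to right, each is an uncatalysed transfer of two hydrogens from an alcohol to a carbonyl group.

The single change between the two structures sits on C2, the carbonyl carbon of the aldehyde: the methyl member carries a methyl group there, the isopropyl member an isopropyl group. The aldehyde is acetaldehyde in the methyl member and isobutyraldehyde in the isopropyl member, each with C2 doubly bonded to O6 and bearing one hydrogen. The other reactant is common to both members: an oxazole, a five-membered ring holding one oxygen and one nitrogen, with a hydroxymethyl group on the ring carbon between those two ring atoms. In that group, C3 bears O8 and H3, and O8 bears H8. In both members, H3-C2 and H8-O6 form, while H3-C3 and O8-H8 break. C3-O8 rises to a double bond, and C2-O6 drops to a single bond. The varied group is attached directly to C2, an atom that gains a bond to the former H3; none of its own atoms takes part in a bond that forms or breaks. One product, common to both members, is the oxazole aldehyde, with C3 as its carbonyl carbon. The other is an alcohol: ethanol in the methyl member, isobutanol in the isopropyl member.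

The zero of both barriers is the separated molecules; the barriers are given in electronic energy, all of them at B3LYP-D3(BJ)/def2-SVP; gaps of 1.0 kcal/mol or less are left uncalled; both media use one set of geometries, optimised in the gas phase.

For the methyl member the barrier in the gas phase is 22.4 kcal/mol, for the isopropyl member it is 20.7 kcal/mol; between the two lies a gap of 1.7 kcal/mol, the isopropyl member being the lower.

The barriers in a conductor-like polarizable continuum model of toluene are 22.9 kcal/mol for the methyl member and 21.2 kcal/mol for the isopropyl member: the two lie 1.7 kcal/mol apart, and the isopropyl member has the lower barrier.

Between the gas phase and the conductor-like model of toluene the two barriers move by +0.5 kcal/mol (the methyl member) and +0.5 kcal/mol (the isopropyl member): taken as the isopropyl member's barrier less the methyl member's, the gap is -1.7 kcal/mol before the change and after, the same to the tenth.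

Among 271 counted pairs that 267 reactions of the class form, a single barrier moves by a median of 1.4 kcal/mol, the gap of a pair by a median of 0.2 kcal/mol, signs left aside; eight of ten gaps stay within 0.5 kcal/mol; of the 163 pairs with a called gap in the gas phase the order is the same in the conductor-like model of toluene for 144, the other way round for none and too close to call for 19; the class's count takes in this pair too.

For a further pair of this class, the gap in the conductor-like model of toluene is usually found within 0.5 kcal/mol of the gap in the gas phase; a single barrier is another matter: its median move, 1.4 kcal/mol, is at least twice the gap's, 0.2 kcal/mol; the 0.5 kcal/mol comes from the spread of the gaps' moves and says nothing of the error of the continuum model.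

This pair's own move of the gap, 0.0 kcal/mol, lies within the 0.5 kcal/mol that covers eight cases of ten; the isopropyl member has the lower barrier in the gas phase and in the conductor-like model of toluene alike: the order holds.

How often such an estimate holds was counted on some computed cases of the class; for further cases it may hold less often.

On the same geometries the more reliable ωB97M-V/def2-TZVP gives gas-phase barriers of 32.0 kcal/mol for the methyl member and 30.4 kcal/mol for the isopropyl member.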